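Read the groups around the reacting atoms straight off the drawing: `COC[C:3](/[CH:9]=[N:7]/C)=[CH:1]/[O:8][SiH:6](C)C>>COC/[C:3](=[CH:9]/[N:7](C)[SiH:6](C)C)[CH:1]=[O:8]`. The step drawn here, read from left to right, is a 1,5-shift of a silyl group from oxygen to nitrogen. In the reactant, O8 carries the silyl group, whose silicon, Si6, bears two methyl groups and one hydrogen. On its other side O8 is joined to C1, a carbon with one hydrogen, and C1 is double-bonded to C3. C3 carries a methoxymethyl group and also C9, another carbon with one hydrogen. C9 is double-bonded to N7, and N7 carries a methyl group. The molecule is a silyl enol ether and an imine in one chain, with the atoms O8, C1, C3, C9 and N7 in a row. The O8-Si6 bond breaks and the N7-Si6 bond forms. Along the chain, C1-O8 rises to a double bond, C3-C1 drops to a single bond, C9-C3 rises to a double bond and N7-C9 drops to a single bond. The product has an aldehyde group at C1 and a new double bond between C3 and C9, and N7 now bears Si6 beside its methyl group. On geometries from B3LYP-D3(BJ)/def2-SVP throughout: electronic energies in the gas phase, with barriers from the reactant at its lowest located minimum. 4.9 kcal/mol at M06-2X/def2-TZVP, 4.1 kcal/mol at ωB97M-V/def2-TZVP: this step's barrier moves by -0.8 kcal/mol between the two. The class's own record, 64 steps computed alike: a median move of -1.2 kcal/mol, eight of ten from -1.8 kcal/mol to -0.7 kcal/mol: this step lies inside that span. For a next step of this class computed alike, add the class's median to its barrier at M06-2X/def2-TZVP and allow 0.6 kcal/mol either way for the barrier at ωB97M-V/def2-TZVP: it held in eight of ten or more of these steps. Left as it stands, this step's 4.9 kcal/mol at M06-2X/def2-TZVP lies 0.8 kcal/mol from its barrier at ωB97M-V/def2-TZVP; the class's median added gives a sum of 3.7 kcal/mol, 0.4 kcal/mol away: within the allowance. This step is itself among the 64 steps counted.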